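`C[Si](C)(C)[C@@H:4]1[CH:3]=[CH:1][C:7]1=O>>C[Si](C)(C)/[CH:4]=[CH:3]\[CH:1]=[C:7]=O`

`C[Si](C)(C)O[C@@H:4]1[CH:3]=[CH:1][C:7]1=O>>C[Si](C)(C)O/[CH:4]=[CH:3]\[CH:1]=[C:7]=O`

Taken from left to right as drawn, the one reaction is an electrocyclic ring opening of a cyclobutenone to a vinylketene and so is the other.

Same skeleton on both lines: the left-hand side of the trimethylsilyl member and of the trimethylsiloxy member is a cyclobutenone, a four-membered ring ketone with one group on its saturated ring carbon. Ring atoms in sequence: C4, C3, C1, C7, then back to C4. C7 bears the carbonyl oxygen, C3 and C1 share the ring double bond, and C4 bears the group and a hydrogen. The right-hand side of each member is an open chain, a vinylketene, with C4 at one end and the ketene unit at the other.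

The bond changes are the same for both, so once only: C7-C4 breaks, and the ring is gone. C3-C4 rises to a double bond, C7-C1 rises to a double bond, and C1-C3 drops to a single bond.

Note for later: the one changed group is the one on C4. In the trimethylsilyl member, silicon is bonded straight to C4. In the trimethylsiloxy member, an oxygen is bonded to C4 and the silicon sits on that oxygen. On both sides of both reactions, the group stands on C4, an atom whose bonds change.

Both reaction energies are defined alike: the difference between the reactant and the product, each at its lowest located minimum, with the left-hand side subtracted; the structures of reactants and products were optimised once, at B3LYP-D3(BJ)/def2-SVP, and both levels use them; which member has the lower, that is the more negative, reaction energy is said only for differences above 1.0 kcal/mol; the reaction energies compared are electronic ones, for the gas phase.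

At B3LYP-D3(BJ)/def2-SVP the reaction energy of the trimethylsilyl member is -4.9 kcal/mol and that of the trimethylsiloxy member -10.7 kcal/mol, so that the trimethylsiloxy member lies 5.8 kcal/mol lower.

The reaction energies at B3LYP-D3(BJ)/def2-TZVP are -7.6 kcal/mol (the trimethylsilyl member) and -12.3 kcal/mol (the trimethylsiloxy member); the two differ by 4.7 kcal/mol, with the trimethylsiloxy member the lower.

The difference, the trimethylsiloxy member's reaction energy less the trimethylsilyl member's, is itself a reaction energy: that of a formal exchange, the trimethylsiloxy member's reaction run forwards and the trimethylsilyl member's run backwards.

Putting B3LYP-D3(BJ)/def2-TZVP in place of B3LYP-D3(BJ)/def2-SVP shifts the trimethylsilyl member's reaction energy by -2.7 kcal/mol and the trimethylsiloxy member's by -1.6 kcal/mol: the difference goes from -5.8 kcal/mol to -4.7 kcal/mol, a change of 1.1 kcal/mol.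

From 307 reactions of this class 350 pairs were formed and counted: this change of level shifts a reaction energy by 1.9 kcal/mol and the difference within a pair by 0.7 kcal/mol, median sizes; in eight pairs out of ten the difference changes by at most 1.4 kcal/mol; a lower member is named at B3LYP-D3(BJ)/def2-SVP in 259 pairs; at B3LYP-D3(BJ)/def2-TZVP that member stays lower in 220, gives way in none, and the call is too close in 39; this pair was itself counted.

For one more pair from the class, no correction is applied: the difference at B3LYP-D3(BJ)/def2-SVP is taken over at B3LYP-D3(BJ)/def2-TZVP, and eight times out of ten that misses by 1.4 kcal/mol or less; the ranking is kept in 220 of 259 ranked pairs; one reaction energy alone shifts by 1.9 kcal/mol in the median, at least double the 0.7 kcal/mol of a difference; what is measured is the change of level, not the error of either level.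

This pair: a change of 1.1 kcal/mol in the difference, within the 1.4 kcal/mol that covers eight pairs in ten; the ranking is the same both times: the trimethylsiloxy member lies lower at B3LYP-D3(BJ)/def2-SVP and at B3LYP-D3(BJ)/def2-TZVP.

How often such an estimate holds was counted on some computed cases of the class; for further cases it may hold less often.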